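The forecaster in this case had the structures, the bonds that change, the level, the medium and the question asked. It had no number from the calculation: no energy, no distance, no bond order.

The step as drawn is `COC(=O)[c:9]1[n:1][n:5][n:2](C(OC)OC)[n:3]1>>COC(=O)[C:9]#[N+:3][N-:2]C(OC)OC.[N:1]#[N:5]`. As drawn, from left to right, this step is a loss of dinitrogen from a 2,5-disubstituted tetrazole to a nitrile imine.

The reactant `COC(=O)[c:9]1[n:1][n:5][n:2](C(OC)OC)[n:3]1` has a five-membered ring of one carbon and four nitrogens. C9 is that carbon and carries the ester group. N2 carries a carbon bearing two methoxy groups. Two bonds break, C9-N1 and N2-N5. N1 and N5 leave as dinitrogen, `N#N`, and C9, N3 and N2 remain in the open chain of `COC(=O)[C:9]#[N+:3][N-:2]C(OC)OC`. In that product C9 and N3 are joined by a triple bond, N3 has a formal positive charge and N2 a formal negative charge.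

The forecaster reasoned that the cost of the step would lie in opening the ring and breaking two bonds. It reasoned that the strengthening of N5-N1 and C9-N3 toward triple bonds would repay this only in part at the saddle point. The forecaster thought the ester group on C9 would weaken the ring. It judged that the group on N2 would change the picture only slightly. The forecaster inferred its figure for the barrier from these considerations.

The forecaster reasoned that C9-N1 should be the longer of the two breaking bonds at the saddle point. It thought this bond would have the least compensation from new bonding. It expected N2-N5 to be the shorter because the departing nitrogen would already feel the triple bond forming. The forecaster reasoned that both bonds would have to stretch a great deal before dinitrogen could pull away. It assumed that the step would not run strongly downhill in electronic energy. It concluded that the transition state would sit late on the path.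

Barriers are counted from the reactant at its lowest located minimum; unless something else is named they are given in electronic energy, in the gas phase, at ωB97M-V/def2-TZVP//B3LYP-D3(BJ)/def2-SVP. Over the whole step the calculation gives a reaction energy of 21.3 kcal/mol in electronic energy between the separate, relaxed molecules of the two sides at ωB97M-V/def2-TZVP//B3LYP-D3(BJ)/def2-SVP in the gas phase. On the geometries optimised at B3LYP-D3(BJ)/def2-SVP, the saddle point's and those of the minima on both sides, the barrier in electronic energy above the reactant at its lowest located minimum in the gas phase comes to 38.8 kcal/mol at B3LYP-D3(BJ)/def2-SVP, 49.3 kcal/mol at M06-2X/6-31G(d), 46.2 kcal/mol at M06-2X/def2-TZVP, 47.2 kcal/mol at ωB97X-D/def2-TZVP and 47.5 kcal/mol at ωB97M-V/def2-TZVP. The blind forecast of 40.0 kcal/mol for the barrier in electronic energy above the reactant at its lowest located minimum at ωB97M-V/def2-TZVP//B3LYP-D3(BJ)/def2-SVP in the gas phase came out 7.5 kcal/mol too low.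

The path runs in two stages through a single transition state, with no minimum between them. The minimum on the reactant side has a C9-N1 distance of 1.36 Å at the reactant end of the path and an N2-N5 distance of 1.33 Å. The optimised saddle point has a C9-N1 distance of 1.79 Å at the transition state. The forecast of 2.05 Å for C9-N1 came out 0.26 Å too long. The second breaking bond stands at an N2-N5 distance of 2.33 Å. The forecast of 1.85 Å for N2-N5 came out 0.48 Å too short.

By bond order is meant the Wiberg bond order in the IAO basis, by charge the IAO charge, at B3LYP-D3(BJ)/def2-SVP. The two breaking bonds carry a bond order of 0.50 for C9-N1 at the transition state and a bond order of 0.23 for N2-N5. The two bonds that end as triple bonds carry a bond order of 1.79 for C9-N3 and a bond order of 2.61 for N5-N1. The charges on N2 are a charge of 0.10 e on N2 at the reactant end of the path and a charge of -0.23 e on N2 at the transition state. Measured along the bond orders, C9-N1 has covered 63% of the way to its product bond order, and N2-N5 has covered 82% of the way to its product bond order. On average the two breaking bonds stand at 73% of their change in bond order. The blind forecast that the transition state would be late holds: this is a late transition state.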